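`CC(=O)N(C)[C:3]1=[CH:1][CH2:5][C:8](=[O:2])[CH2:7]1`

The reaction as drawn places the ketone carbon C8, double-bonded to O2, between two methylene groups, C5 and C7: `CC(=O)N(C)[C:3]1=[CH:1][CH2:5][C:8](=[O:2])[CH2:7]1>>CC(=O)N(C)[C:3]([CH:1]=[CH2:5])=[CH2:7].[C-:8]#[O+:2]`. As drawn, from left to right, this step is a cheletropic loss of carbon monoxide from a cyclic ketone to a diene. The reactant has a ring of five carbon atoms that holds one ketone and one carbon-carbon double bond. In that ring, C7 links C8 to C3, and C5 links C8 to C1, a carbon with one hydrogen. C3 is double-bonded to C1 and carries no hydrogen; its substituent is a nitrogen that bears a methyl group and an acetyl group. Two molecules stand on the product side. One is a diene, an open chain of four carbons in the sequence C7, C3, C1, C5. The other is carbon monoxide, made up of C8 and O2, drawn with a negative charge on C8 and a positive charge on O2. Two bonds break: C5-C8 and C7-C8. C1-C3 drops to a single bond. C5-C1 rises to a double bond, and so does C3-C7. C8-O2 is drawn double in the ketone and triple in carbon monoxide. No bond in the products joins two atoms that were apart in the reactant. C5 and C7 are the two ends of the diene, and the nitrogen stands on its inner carbon C3. Each reaction energy is taken between the separate, relaxed molecules of the two sides; both levels are run on one set of geometries, from B3LYP-D3(BJ)/def2-SVP; the comparison is of electronic energies in the gas phase. The reaction energy of this step is 23.9 kcal/mol at M06-2X/def2-TZVP, 24.4 kcal/mol at ωB97M-V/def2-TZVP: a shift of +0.5 kcal/mol. For this class (454 counted steps), the same change of level shifts the reaction energy by +1.8 kcal/mol in the median, by +1.0 kcal/mol to +2.6 kcal/mol in eight of ten; this step, one of those counted, lies under that span. Given a further step of the class, its reaction energy at M06-2X/def2-TZVP plus 1.8 kcal/mol stands for the one at ωB97M-V/def2-TZVP, give or take 0.8 kcal/mol, as far as that span reaches from the median; such a margin covers the move from one level to the other and says nothing of the error left at the second. On this step: 23.9 kcal/mol plus 1.8 kcal/mol gives 25.7 kcal/mol, where ωB97M-V/def2-TZVP gives 24.4 kcal/mol, a gap of 1.3 kcal/mol, outside the margin.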